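`Fc1ccccc1[C:1](c1ccccc1F)=[O+:4][O-:7].[OH2:2]`

Two phenyl rings sit on C1, and each carries a fluorine on the ring carbon next to the point of attachment. C1 has no hydrogen; its third neighbour is O4, joined to it by a double bond. O4 carries a formal positive charge and is bonded to O7, a terminal oxygen with a formal negative charge. The partner is a water molecule, in which O2 holds H2. As drawn, the step reads `Fc1ccccc1[C:1](c1ccccc1F)=[O+:4][O-:7].[OH2:2]>>Fc1ccccc1[C:1](c1ccccc1F)([O:4][OH:7])[OH:2]`. As drawn, from left to right, this step is an addition of the O-H bond of a single water or alcohol molecule across a carbonyl oxide, computed in the gas phase.

Comparing the two sides, two bonds form, C1-O2 and O7-H2, and one breaks, O2-H2. H2 thus leaves the oxygen of the water and ends on the terminal oxygen O7, while O2 with its remaining hydrogen becomes a hydroxyl group on C1. C1-O4 drops to a single bond. C1, with three neighbours on the left, has four on the right: the two rings, O2 and O4. The chain from C1 through O4 and O7 to H2 is a hydroperoxy group.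

The path itself comes next. The level is B3LYP-D3(BJ)/def2-SVP in the gas phase, the energies are given in electronic energy and a barrier is counted from the complex of the two partners, unless something else is named. Bond orders are Wiberg bond orders in the IAO basis and charges are IAO charges. The atoms to look at are C1, O2, O7 and H2. 26% of the way along the stretch of the path in which the bonds change, the electronic energy at B3LYP-D3(BJ)/def2-SVP in the gas phase lies 8.7 kcal/mol above the complex of the two partners; C1-O2 measures 2.13 Å (bond order 0.21), O7-H2 measures 1.51 Å (0.22), O2-H2 measures 1.04 Å (0.66).

Where does the transition state lie on this stretch? The transition state comes at 38% of the stretch of the path in which the bonds change. How high is the barrier? The calculation gives a barrier that comes to 10.2 kcal/mol in electronic energy above the complex of the two partners at B3LYP-D3(BJ)/def2-SVP in the gas phase. Right beside it stands a barrier that comes to 10.0 kcal/mol in electronic energy above the complex of the two partners at ωB97M-V/def2-TZVP//B3LYP-D3(BJ)/def2-SVP in the gas phase. How far have the forming and breaking bonds come at the transition state? Early or late is judged here by the bond orders: on average the three forming and breaking bonds have come 35% of their way at the transition state (early under 40%, late over 60%), which makes it early; the place on the way, in per cent of the stretch, is a second measure. The path runs in one stage.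

Do O7-H2 and O2-H2 change together or one after the other? Along the path O7-H2 and O2-H2 change together. And how do O2-H2 and C1-O2 stand against each other at the transition state? O2-H2 and C1-O2 are about equally far along at the transition state.

The same three bonds, C1-O2, O7-H2 and O2-H2, come up once more near the close of the stretch. 98% of the way along the stretch of the path in which the bonds change, the electronic energy at B3LYP-D3(BJ)/def2-SVP in the gas phase lies 19.6 kcal/mol below the complex of the two partners; C1-O2 measures 1.44 Å (bond order 0.93), O7-H2 measures 0.98 Å (0.79), O2-H2 measures 1.81 Å (0.08). At 98% of that stretch the path is not yet at its end: the energy there lies 4.2 kcal/mol above the minimum at the product end of the path. The step has a reaction energy that comes to -23.8 kcal/mol in electronic energy between the minima at the two ends of the path at B3LYP-D3(BJ)/def2-SVP in the gas phase.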